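`CC[C:7](=[O:8])/[CH:1]=[C:4](/C)[O:2][C:6](=O)c1ccc(Cl)cc1>>CC/[C:7]([O:8][C:6](=O)c1ccc(Cl)cc1)=[CH:1]/[C:4](C)=[O:2]`

`CC[C:7](=[O:8])/[CH:1]=[C:4](/C)[O:2][C:6](=O)C(F)F>>CC/[C:7]([O:8][C:6](=O)C(F)F)=[CH:1]/[C:4](C)=[O:2]`

Each of the two reactions drawn here, read from left to right, is a 1,5-shift of an acyl group between the two oxygens of an enol ester of a 1,3-dicarbonyl compound.

The two structures differ at a single place, the group on C6: the 4-chlorophenyl member carries a 4-chlorophenyl ring there, and the difluoromethyl member a difluoromethyl group. All other atoms are common to the two reactants, and the account of the drawing can therefore treat them at once.

Each reactant is built on a chain of six carbons. C7 is a ketone carbon, double-bonded to O8 and bearing an ethyl group. It is joined to C1, a carbon with one hydrogen, and C1 is double-bonded to C4. C4 bears a methyl group and O2, and O2 is joined to C6, the carbonyl carbon of the ester.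

In both reactions O8-C6 forms and O2-C6 breaks. Along the chain, C7-C1 and C4-O2 each rise to a double bond, while O8-C7 and C1-C4 each drop to a single bond.

The varied group is bonded directly to C6, the atom that gains a bond to O8 and loses its bond to O2. Its point of attachment stands two bonds from O2 in the reactant and two bonds from O8 in the product.

Each product is again an enol ester. C7 now bears the ethyl group and O8, which carries the acyl group, and C4 is a ketone carbon bearing the methyl group, with O2 as its carbonyl oxygen.

A barrier means, for both members, the height above the reactant at its lowest located minimum; the kind of energy and the level stay the same throughout: electronic energy, at B3LYP-D3(BJ)/def2-SVP; no lower barrier is named where the two lie within 1.0 kcal/mol; each structure is the one optimised in the gas phase, with the solvent model added by a single-point calculation.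

In the gas phase one finds a barrier of 15.4 kcal/mol for the 4-chlorophenyl member and of 10.5 kcal/mol for the difluoromethyl member; between the two lies a gap of 4.9 kcal/mol, the difluoromethyl member being the lower.

For the 4-chlorophenyl member the barrier in a conductor-like polarizable continuum model of toluene is 15.4 kcal/mol, for the difluoromethyl member it is 9.7 kcal/mol; the gap is 5.7 kcal/mol, and the lower barrier is the difluoromethyl member's.

Set against the gas phase, the conductor-like model of toluene moves the 4-chlorophenyl member's barrier by 0.0 kcal/mol and the difluoromethyl member's by -0.8 kcal/mol; taken as the difluoromethyl member's barrier less the 4-chlorophenyl member's, the gap is -4.9 kcal/mol in the gas phase and -5.7 kcal/mol in the conductor-like model of toluene, a move of 0.8 kcal/mol.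

With 311 pairs of 235 reactions of this class counted, the median size of a barrier's move is 0.3 kcal/mol, that of a gap's move 0.2 kcal/mol; 0.5 kcal/mol or less is the move of eight gaps in ten; 175 of the pairs have a gap that is called in the gas phase: in the conductor-like model of toluene the order is kept in 158 of these, turned round in none and too close to call in 17; the count takes in this pair too.

Turning to a further pair of the class, carry the gap over from the gas phase to the conductor-like model of toluene unchanged and allow 0.5 kcal/mol, which covers eight cases of ten; the barriers themselves move somewhat further: 0.3 kcal/mol in the median against 0.2 kcal/mol, less than twice as far; these numbers leave aside how near the continuum model comes to the truth.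

This pair's own move of the gap, 0.8 kcal/mol, lies beyond the 0.5 kcal/mol that covers eight cases of ten; the difluoromethyl member has the lower barrier in the gas phase and in the conductor-like model of toluene alike: the order holds.

How often such an estimate holds was counted on some computed cases of the class; for further cases it may hold less often.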